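Which bonds change in the step drawn here, and what barrier does it carry? In `N#Cc1cccc([C:6]#[N+:2][N-:8][C:1](c2ccccc2)=[O:5])c1>>N#Cc1cccc(-[c:6]2[n:2][n:8][c:1](-c3ccccc3)[o:5]2)c1`, C6 bears a phenyl ring with a cyano group at its meta position, and C1 bears an unsubstituted phenyl ring. As drawn, from left to right, this step is a ring closure of an N-acyl nitrile imine to a 1,3,4-oxadiazole. In the reactant the atoms C6, N2, N8, C1 and O5 form an open chain. C6 has two neighbours, the ring carbon of its aryl group and N2, to which it is drawn with a triple bond. N2 carries the formal positive charge and N8, its direct neighbour, the formal negative charge. C1 is the carbonyl carbon of a benzoyl group attached to N8, and O5 is the carbonyl oxygen at the far end of the chain. The product is a neutral molecule with a five-membered ring made of those same atoms: two carbons, two nitrogens and one oxygen. The one new bond is C6-O5, which forms between the two ends of the chain and closes the ring, so O5 ends up bonded to both C1 and C6. C1-O5 drops to a single bond. N8-C1 rises to a double bond. C6-N2, triple in the reactant, is a double bond in the product when the ring is written with localised bonds. The level is B3LYP-D3(BJ)/def2-SVP throughout, and the kind of energy is electronic; a solvent model enters by single points alone, on the geometries optimised in the gas phase; the zero of every barrier is the reactant at its lowest located minimum. The barrier of this step is 6.3 kcal/mol in the gas phase, 7.9 kcal/mol in a conductor-like polarizable continuum model of acetonitrile, a shift of +1.6 kcal/mol with the change of medium. With 134 steps of this class counted, the median shift of the barrier is +1.5 kcal/mol; eight of ten lie between +0.6 kcal/mol and +1.9 kcal/mol; this step is one of the counted; it lies within that span. When a further step of the class is taken up, the barrier in the conductor-like model of acetonitrile is estimated as the one in the gas phase plus 1.5 kcal/mol; the margin on that is 0.9 kcal/mol (so far does the span reach from its median); the margin speaks of the shift alone and leaves open whether the continuum model is right; at 0.9 kcal/mol the margin is over half of the median's 1.5 kcal/mol: the rule says which way the barrier shifts rather than how far. With this step's own numbers the rule reads 6.3 kcal/mol plus 1.5 kcal/mol, or 7.8 kcal/mol; the barrier computed in the conductor-like model of acetonitrile is 7.9 kcal/mol; the gap, 0.1 kcal/mol, lies inside the margin; with nothing added the gap would be 1.6 kcal/mol.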